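At the reactant end of the path stands one molecule, `[H]/N=[CH:3]\[N:7](C)[O:4][CH3:1]`. Its nitrogen N7 carries three groups: a methyl group, the imine carbon C3, and the oxygen O4, which in turn holds the methyl carbon C1 with the hydrogen H1. The products are two molecules, `C/[N:7]=[O+:4]/[CH2-:1]` and `N=[CH2:3]`. Reading one side against the other gives the bonds that change. The hydrogen H1 is bonded to C1 in the reactant and to C3 in the product: C1-H1 breaks and C3-H1 forms. The bond N7-C3 breaks, and this cut separates the two fragments. In the fragment that keeps N7, O4 and C1, the drawn structure places a positive formal charge on O4 and a negative one on C1, now a methylene end. The whole change is `[H]/N=[CH:3]\[N:7](C)[O:4][CH3:1]>>C/[N:7]=[O+:4]/[CH2-:1].N=[CH2:3]`.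

Three questions are open. Does the path pass through one stage or through several? Where in the stretch of bond change does the transition state lie? How high is the barrier?

Two conventions come before any number. On the bond orders, the bond orders are of Wiberg's kind, in the IAO basis. On the energies, unless something else is named, an energy here is an electronic energy at B3LYP-D3(BJ)/def2-SVP in the gas phase, and a barrier is counted from the minimum at the reactant end of the path.

The walk begins near the start of the stretch, where the things to look at are the distance from H1 to its future partner C3 and the lengths of the two bonds that are to be cut. In the calculation, at 2% of the stretch of the path in which the bonds change the electronic energy at B3LYP-D3(BJ)/def2-SVP in the gas phase is 18.4 kcal/mol above the minimum at the reactant end of the path, with C3-H1 at 2.27 Å (bond order 0.01), C1-H1 at 1.11 Å (0.94), N7-C3 at 1.49 Å (0.97).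

As for the shape of the route, the path has a single stage. The position of the saddle point is the next thing to fix, and the transition state lies at 62% of the stretch of the path in which the bonds change. Judged by how far the bond changes have come, the transition state is late. How do the old bond and the new bond of the migrating hydrogen stand to each other there? At the transition state, C3-H1 and C1-H1 are about equally far along.

The height of the saddle point comes next. The path's own level gives a 76.6 kcal/mol barrier in electronic energy above the minimum at the reactant end of the path at B3LYP-D3(BJ)/def2-SVP in the gas phase. A single-point energy on the same geometries yields an 83.5 kcal/mol barrier in electronic energy above the minimum at the reactant end of the path at ωB97M-V/def2-TZVP//B3LYP-D3(BJ)/def2-SVP in the gas phase.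

Beyond the saddle point the same three contacts remain the ones to watch: the new bond from C3 to H1, what is left between C1 and H1, and the gap between N7 and C3 as the two fragments part. On the product side, at 76% of the stretch of the path in which the bonds change the electronic energy at B3LYP-D3(BJ)/def2-SVP in the gas phase is 74.5 kcal/mol above the minimum at the reactant end of the path, with C3-H1 at 1.15 Å (bond order 0.82), C1-H1 at 1.85 Å (0.13), N7-C3 at 2.14 Å (0.26).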